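As drawn, `O=[CH:4]/[CH:1]=N\[C:9](O)=[O:2]` is a chain. C4 is the carbon of a formyl group and is bonded to C1. C1 carries one hydrogen and a double bond to nitrogen. That nitrogen is bonded to C9, the carbon of a carboxylic acid group, and C9 bears a hydroxyl group and the doubly bonded oxygen O2.

Which bonds must change to reach `O=[CH:4][O:2][C:9]1(O)N=[CH:1]1`? C9-C1 forms, and a ring of three atoms results, made of C9, C1 and the nitrogen. C4-O2 forms, C4-C1 breaks, and the formyl group ends up on oxygen. C9-O2 drops to a single bond. The atoms C1, C4, O2 and C9 make up the ring of four atoms at the transition state.

What would one expect from the structures alone? The forecaster reasoned that O2 could act as a nucleophile toward the carbonyl carbon C4. It thought that the new bonds would be built up and that only then would C4-C1 give way, so C4-O2 was expected to change before C4-C1. The forecaster pictured a path in two stages, an approach and a cleavage, across one transition state. The small unsaturated ring of the product should make the step costly in energy, and the forecaster inferred that this would push the transition state toward the product side. The forecaster judged that cutting a carbon-carbon bond with no catalyst should cost a great deal.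

Two conventions come before the path itself. For the energies, the level is B3LYP-D3(BJ)/def2-SVP in the gas phase and the energies are given in electronic energy, unless something else is named; a barrier is counted from the minimum at the reactant end of the path. For the bonds, bond orders are Wiberg bond orders in the IAO basis.

Where do the reacting atoms stand at the reactant end of the stretch? In the computed path, 1% into the stretch of the path in which the bonds change, the electronic energy at B3LYP-D3(BJ)/def2-SVP in the gas phase stands at 9.6 kcal/mol above the minimum at the reactant end of the path; C9-C1 is 2.21 Å long (bond order 0.02), C4-O2 is 2.22 Å long (0.09), C4-C1 is 1.54 Å long (0.94).

The thing to look at next is the three-membered ring and the place of the formyl carbon at the other end. There, 99% into that stretch the energy stands at 55.8 kcal/mol; C9-C1 is 1.49 Å long (bond order 0.95), C4-O2 is 1.38 Å long (0.96), C4-C1 is 2.50 Å long (0.02).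

Where between these two points does the summit lie? According to the calculation, the transition state comes at 75% of the stretch of the path in which the bonds change. On that position, the blind forecast that the transition state would be late holds: judged by how far the bond changes have come, the transition state is late.

How high is the summit? The path's own top corresponds to a barrier of 77.6 kcal/mol in electronic energy above the minimum at the reactant end of the path at B3LYP-D3(BJ)/def2-SVP in the gas phase. A single-point energy on the same geometries yields a barrier of 74.9 kcal/mol in electronic energy above the minimum at the reactant end of the path at ωB97M-V/def2-TZVP//B3LYP-D3(BJ)/def2-SVP in the gas phase. As for the height, the blind forecast of 48.0 kcal/mol for the barrier in electronic energy above the minimum at the reactant end of the path at B3LYP-D3(BJ)/def2-SVP in the gas phase was 29.6 kcal/mol too low.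

Do the bonds change one after the other? For the ring closure against the arrival of the formyl group on oxygen, along the path C9-C1 lags behind C4-O2. The midpoints of the formyl shift are these: C4-O2 is half changed at 54% of the stretch of the path in which the bonds change, and C4-C1 is half changed at 54% of that stretch. The blind forecast that C4-O2 would change before C4-C1 along the path stays open: the calculation does not settle it.

One question remains, the number of stages. The forecast that the path would run in two stages does not hold: the path runs in one stage.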